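Before any number is worth having, the structures have to be read. The reactant is `C[C@]1(O)[C@@H]2C[N:3]2[CH2:6]1`, and the step to be followed is `C[C@]1(O)[C@@H]2C[N:3]2[CH2:6]1>>C[C@]1(O)[C@@H]2C[NH+:3]2[CH-:6]1`. N3 is a tertiary amine nitrogen shared by two fused rings: a three-membered ring, made of N3, a methylene carbon and a methine carbon, and a four-membered ring that holds N3, C6, the carbinol carbon and that same methine carbon. C6 is a methylene carbon bonded directly to N3. Its other ring neighbour is the quaternary carbon that carries a methyl group and a hydroxyl group. H6 is one of the two hydrogens on C6.

What must happen is read from the two drawings. C6-H6 breaks, and N3-H6 forms. In the product `C[C@]1(O)[C@@H]2C[NH+:3]2[CH-:6]1` the nitrogen carries H6 and a formal positive charge, and C6 keeps one hydrogen and bears a formal negative charge. The two charges stand on adjacent atoms. N3 and C6 are already bonded, so the hydrogen travels from one atom to its direct neighbour, and the reacting atoms N3, C6 and H6 close a ring of three atoms at the transition state.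

A sceptic then wants four things. How does the path run, in one go or with a halt? Where do the atoms stand at chosen points, and what does each point cost? Where on the way does the top lie? How high is it?

Two conventions come before any answer. On the bonds, by bond order is meant the Wiberg bond order in the IAO basis. On the energies, energies are given in electronic energy at B3LYP-D3(BJ)/def2-SVP in the gas phase, unless something else is named, and a barrier is counted from the minimum at the reactant end of the path.

As to the form of the route, the calculation finds that the path has a single stage.

Now the hydrogen itself. What has to be known at a point on the reactant side is how close H6 stands to N3, how much hold C6 still has on it, and what the molecule has paid. The calculation gives that at 22% of the stretch of the path in which the bonds change the electronic energy at B3LYP-D3(BJ)/def2-SVP in the gas phase is 57.8 kcal/mol above the minimum at the reactant end of the path, with N3-H6 at 1.39 Å (bond order 0.13), C6-H6 at 1.20 Å (0.78).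

Next, each bond has a midpoint of its own change, and each can be located. For the bond to nitrogen, N3-H6 is half changed at 52% of the stretch of the path in which the bonds change. For the bond to carbon, C6-H6 is half changed at 48% of that stretch.

Where is the top of the path? By the calculation, the transition state lies at 63% of that stretch, and judged by how far the bond changes have come, the transition state is late.

How high is that top? The calculation gives an 82.6 kcal/mol barrier in electronic energy above the minimum at the reactant end of the path at B3LYP-D3(BJ)/def2-SVP in the gas phase. Does a second method on the same geometries tell another tale? It gives an 83.7 kcal/mol barrier in electronic energy above the minimum at the reactant end of the path at ωB97M-V/def2-TZVP//B3LYP-D3(BJ)/def2-SVP in the gas phase.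

One question is left, and it concerns the product end. There the thing to look at is the distance of H6 from C6, the bond it now has to N3, and the energy at which the charged pair of neighbours stands. The calculation finds that at 99% of the stretch of the path in which the bonds change the electronic energy at B3LYP-D3(BJ)/def2-SVP in the gas phase is 71.2 kcal/mol above the minimum at the reactant end of the path, with N3-H6 at 1.03 Å (bond order 0.82), C6-H6 at 1.84 Å (0.04).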